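The question is which bonds change in the step `Fc1ccc([C:1]#[N+:3][S-:6])cc1.CS[CH:2]=[CH2:4]>>CS[C@H:2]1[S:6][N:3]=[C:1](c2ccc(F)cc2)[CH2:4]1`, and how high its barrier is.

Start with the groups on the reacting atoms. The nitrile sulfide `Fc1ccc([C:1]#[N+:3][S-:6])cc1` is a chain of three atoms, C1, N3 and S6. C1 carries a phenyl ring with a fluorine para to C1, and C1 is triple-bonded to N3. N3 stands in the middle of the chain and bears the formal positive charge. S6 is the end atom of the chain, bonded to N3 alone, and bears the formal negative charge. The vinyl sulfide `[CH2:4]=[CH:2]SC` has its double bond between C2 and C4. C2 carries one hydrogen and the methylthio group, whose sulfur is bonded directly to C2. C4 is the methylene end of the double bond, with two hydrogens.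

Each partner offers two ends: C1 and S6 on the chain, C2 and C4 on the double bond. The product `CS[C@@H:2]1[CH2:4][C:1](c2ccc(F)cc2)=[N:3][S:6]1` shows how they pair: C1 is bonded to C4, and S6 is bonded to C2. C1-C4 forms and S6-C2 forms in the same step, so two new bonds link the partners and a ring closes. That ring, as drawn in the product, has five atoms: S6, N3, C1, C4 and C2. C1-N3 drops to a double bond, and C4-C2 drops to a single bond. The formal charges on N3 and S6 are gone from the drawn product. The fluorophenyl ring stays on C1, and the methylthio group stays on C2. C2 is now a stereocentre with two sulfur atoms on it, S6 of the ring and the sulfur of the methylthio group. C4 has become the ring methylene between C1 and C2. How high is the barrier of this step?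

Energies are electronic, at B3LYP-D3(BJ)/def2-SVP; the barrier is counted from the complex of the two partners; each number in a solvent rests on single points at the gas-phase geometries and is set against the gas phase; 0.5 kcal/mol or less counts as about the same. For this step the calculation finds a barrier of 11.8 kcal/mol in the gas phase. Acetonitrile leaves the barrier unchanged to the tenth of a kcal/mol in the conductor-like model and lowers it by 0.3 kcal/mol in SMD: both count as about the same as in the gas phase. Toluene leaves the barrier unchanged to the tenth of a kcal/mol in the conductor-like model and leaves it unchanged to the tenth of a kcal/mol in SMD: both count as about the same as in the gas phase. In the conductor-like model the barrier comes out about the same in acetonitrile and in toluene: 0.0 kcal/mol apart. Charges are IAO charges. As drawn, C1 is the nitrile carbon bearing the fluorophenyl ring, N3 its nitrogen, S6 the terminal sulfur, and C2 and C4 the two alkene carbons, with the methylthio group on C2; at these atoms C1-C4 and S6-C2 form, C1-N3 drops to a double bond and C4-C2 drops to a single bond. Signs aside, the labelled atoms bear about as much charge at the transition state as at the reactant end of the path. Take 100 steps computed alike whose labelled atoms bear about as much charge, signs aside, at the transition state: acetonitrile in the conductor-like model lowers the barrier in 48 of them, leaves it about the same in 35 and raises it in 17; this step is among the 35 with about the same barrier; in SMD acetonitrile leaves this step's barrier about the same.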